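`[c:3]1([c:2](-[c:8]2[n:4]c(s[c:6]2[CH3:7])Nc2ccccc2CC)[s:1]c(C)n1)[CH3:5]`

Two thiazole rings are joined by a single bond, C2-C8, and the ring holding C8 carries, on the carbon between its sulfur and N4, an amino nitrogen linked to a benzene ring with an ethyl group beside that link: `[c:3]1([c:2](-[c:8]2[n:4]c(s[c:6]2[CH3:7])Nc2ccccc2CC)[s:1]c(C)n1)[CH3:5]`. The step is the passage of two linked aromatic rings through a common plane. Next to the axis, C6 bears a methyl group, N4 is bare, C3 bears a methyl group and S1 is bare. Energies and coordinates were computed with a neural network potential, OrbMol v2. The ring holding S1 also bears a methyl group on the carbon between its sulfur and its nitrogen, and this group lies away from the axis, as do the amino nitrogen and the ethyl-bearing benzene ring. The drawing leaves several matters open. How far does each ring stand out of the plane of the other at rest? Which atoms meet as the rings pass through a common plane, and how tight do those contacts become? Does the joining bond alter along the way, and does the angle at C2 open? What does the passage cost, and do start and end lie level in energy? In the flat form C3 lines up with N4, and S1 with C6. The twist of one ring against the other reads 0° at the saddle point, against about 55° in the first minimum and about 50° in the second minimum. The torsion C3-C2-C8-C6 measures 180° at the saddle. The potential was built to copy ωB97M-V/def2-TZVPD. On the edge where C3 faces N4, the closest contact at the saddle point is H5···N4 at 2.69 Å. Where S1 passes C6, S1···H7 closes to 2.86 Å at the transition state. C2-C8 is 1.47 Å in the first minimum, 1.46 Å at the transition state and 1.47 Å in the second minimum. The angle S1-C2-C8 reads 122° at the transition state, against 123° in the first minimum and 122° in the second minimum. Energies come last. Numbers mean gas-phase electronic energy, measured from the starting minimum. The turn meets a 1.3 kcal/mol barrier. One starting conformer lies behind the barrier. End minus start comes to 0.0 kcal/mol, and the two count as level. A second flat form, C3 beside C6, was left out.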